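The frontier orbitals of the two reacting molecules open the reading of `COC(=O)C[C:9]#[N+:7][S-:2].CC/[CH:5]=[N:3]/C>>CC[C@H:5]1[S:2][N:7]=[C:9](CC(=O)OC)[N:3]1C`: partner A is `COC(=O)C[C:9]#[N+:7][S-:2]`, which bears S2, N7 and C9, and partner B is `CC/[CH:5]=[N:3]/C`, which bears N3 and C5. Partner A has the HOMO of partner A at -5.8 eV at B3LYP-D3(BJ)/def2-SVP and the LUMO of partner A at -0.6 eV at B3LYP-D3(BJ)/def2-SVP. Partner B has the HOMO of partner B at -6.7 eV at B3LYP-D3(BJ)/def2-SVP and the LUMO of partner B at 0.0 eV at B3LYP-D3(BJ)/def2-SVP. The two cross pairings show a gap of 5.9 eV from the HOMO of partner A to the LUMO of partner B at B3LYP-D3(BJ)/def2-SVP and a gap of 6.1 eV from the HOMO of partner B to the LUMO of partner A at B3LYP-D3(BJ)/def2-SVP. The step drawn here, read from left to right, is a 1,3-dipolar cycloaddition of a nitrile sulfide to an imine.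

In the drawn structures, C9 carries a methylene group bearing the methyl ester, C5 carries an ethyl group and a hydrogen, and N3 carries a methyl group. Two bonds form, C9-N3 and S2-C5. The triple bond C9-N7 becomes a double bond, and N3-C5 drops to a single bond. The product is a five-membered ring. How long are the new bonds at the saddle point, how far has each come, and in which direction does charge move between the partners?

The optimised saddle point has a single imaginary frequency of 287i cm-1 and lengths of 2.06 Å for C9-N3 and 2.89 Å for S2-C5 at the transition state. In the ring at the other end stand C9-N3 measuring 1.40 Å at the product end of the path and S2-C5 measuring 1.87 Å. For the next questions, the charges are IAO charges and the bond orders are of Wiberg's kind, in the IAO basis, at B3LYP-D3(BJ)/def2-SVP. Bond orders give the measure of progress: the bond order of C9-N3 at the transition state, 0.30, is larger than that of S2-C5, 0.18. On average the two forming bonds stand at 23% of their change in bond order at the transition state, and this is an early transition state. As for the charge, partner A has taken up 0.08 e of charge at the transition state, and partner B has given up 0.08 e of charge at the transition state.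

What does it cost to bend each partner into shape, and how high is the barrier? From here on, energies are given in free energy (low modes after Grimme, 1 M) at PBE0-D3(BJ)/def2-TZVP//B3LYP-D3(BJ)/def2-SVP in the gas phase and a barrier is counted from the complex of the two partners, unless something else is named. For the bending, the electronic distortion energy of partner B at B3LYP-D3(BJ)/def2-SVP in the gas phase, 4.5 kcal/mol, is smaller than that of partner A, 15.1 kcal/mol. Against this cost stands an electronic interaction energy of -23.4 kcal/mol between the two distorted partners at the transition state at B3LYP-D3(BJ)/def2-SVP in the gas phase. The calculation gives a barrier of 9.4 kcal/mol at PBE0-D3(BJ)/def2-TZVP//B3LYP-D3(BJ)/def2-SVP in the gas phase, in free energy (low modes after Grimme, 1 M), above the complex of the two partners. Where does the step end? The path closes with a reaction energy of -35.6 kcal/mol at PBE0-D3(BJ)/def2-TZVP//B3LYP-D3(BJ)/def2-SVP in the gas phase, in free energy (low modes after Grimme, 1 M), between the minima at the two ends of the path.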